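The forecaster reasoned from the drawn structures, the level and the medium. It reasoned with no energy, no length and no charge of the calculation in hand. The step on the page is `c1ccc([C:3]#[N+:8][CH2-:4])cc1.C[C:6]#[C:5]C(F)(F)F>>C[C:6]1=[C:5](C(F)(F)F)[CH2:4][N:8]=[C:3]1c1ccccc1`. The step drawn here, read from left to right, is a 1,3-dipolar cycloaddition of a nitrile ylide to an alkyne. Partner A is `[CH2-:4][N+:8]#[C:3]c1ccccc1`, which bears C3, C4 and N8, and partner B is `C[C:6]#[C:5]C(F)(F)F`, which bears C5 and C6.

What can be read off the drawing? In partner A, C3 carries the phenyl ring and is joined by a triple bond to N8, and N8 is joined to the methylene end C4. N8 bears a formal positive charge and C4 a formal negative charge. In partner B, a triple bond links C6 and C5; C6 carries the methyl group and C5 the trifluoromethyl group. The drawn product joins C3 to C6 and C4 to C5, so C3-C6 forms and C4-C5 forms. The new ring of the product has five atoms.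

How high should the barrier be? The forecaster reasoned that the carbanion end C4 would carry a high-lying filled orbital. It expected the trifluoromethyl group to give the alkyne a low-lying empty orbital. It concluded that this pairing should hold the barrier down. It also reasoned that no solvent would damp the charge-separated dipole.

How should the two new bonds compare at the transition state? The forecaster thought C4 the most nucleophilic site of the dipole, probably mistakenly (in a nitrile ylide like this one, that site is usually the nitrile carbon, C3). It expected C4-C5 to be the shorter forming bond for that reason, even with the trifluoromethyl group on C5. It pictured C3 as slow to commit because the phenyl group and the nitrogen would stabilise it. It expected C3-C6 to stay the longer bond.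

Where should the transition state sit on the path? The forecaster reasoned that a ring closure turning a triple bond and a dipole into two strong single bonds should release a great deal of energy. It judged that the transition state should therefore be early.

The calculation now takes over. Its energies come with one convention: unless the sentence names something else, read every energy as enthalpy at ωB97M-V/def2-TZVP on geometries from B3LYP-D3(BJ)/def2-SVP in the gas phase and every barrier as measured from the separated molecules. The climb from the two partners comes out as a 4.9 kcal/mol barrier above the separated molecules, in enthalpy at ωB97M-V/def2-TZVP//B3LYP-D3(BJ)/def2-SVP in the gas phase. The blind forecast of 9.0 kcal/mol for the barrier in enthalpy above the separated molecules at ωB97M-V/def2-TZVP//B3LYP-D3(BJ)/def2-SVP in the gas phase lies 4.1 kcal/mol over the calculated value. Across the whole step the calculation records a -93.7 kcal/mol reaction energy between the separate, relaxed molecules of the two sides, in enthalpy at ωB97M-V/def2-TZVP//B3LYP-D3(BJ)/def2-SVP in the gas phase.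

What does reaching the transition state cost each partner? On the cost side stands 7.7 kcal/mol of electronic energy to distort partner A into its transition-state shape at B3LYP-D3(BJ)/def2-SVP in the gas phase. Beside it stands 8.3 kcal/mol of electronic energy to distort partner B into its transition-state shape at B3LYP-D3(BJ)/def2-SVP in the gas phase. Against these two stands an electronic interaction energy of -14.7 kcal/mol between the two distorted partners at the transition state at B3LYP-D3(BJ)/def2-SVP in the gas phase. How do the orbitals of the separate partners line up? The gap from the HOMO of partner B to the LUMO of partner A at B3LYP-D3(BJ)/def2-SVP, 6.6 eV, is larger than the gap from the HOMO of partner A to the LUMO of partner B at B3LYP-D3(BJ)/def2-SVP, 5.5 eV.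

Next comes the geometry of the forming bonds. The optimised structure shows a C3-C6 distance of 2.51 Å at the transition state. The forecast of 2.55 Å for C3-C6 is 0.04 Å longer than the calculated value and counts as a hit. Its partner bond comes in with a C4-C5 distance of 2.48 Å. The forecast of 2.25 Å for C4-C5 is 0.23 Å shorter than the calculated value. The path ends on a C3-C6 distance of 1.50 Å at the product end of the path and a C4-C5 distance of 1.50 Å.

One question remains, the place of the transition state on the path. By bond order is meant the Wiberg bond order in the IAO basis, by charge the IAO charge, at B3LYP-D3(BJ)/def2-SVP. In these terms the structure has C3-C6 with a bond order of 0.19 at the transition state and C4-C5 with a bond order of 0.18. Beside them stand C6-C5 with a bond order of 2.56 and C4-N8 with a bond order of 1.51. C3-C6 has covered 18% of the way to its product bond order, and C4-C5 has covered 17% of the way to its product bond order. On average the two forming bonds stand at 18% of their change in bond order. As for charge, partner A has given up 0.15 e of charge at the transition state, and partner B has taken up 0.15 e of charge at the transition state. The blind forecast that the transition state would be early holds: the transition state is early.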